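Two aryl groups stand at the ends of the reacting chain in `Brc1ccc([C:6](=[O:8])[N-:9][N+:2]#[C:1]c2ccccc2)cc1>>Brc1ccc(-[c:6]2[o:8][c:1](-c3ccccc3)[n:2][n:9]2)cc1`: an unsubstituted phenyl ring on C1 and, on C6, a phenyl ring with bromine para to its point of attachment. As drawn, from left to right, this step is a ring closure of an N-acyl nitrile imine to a 1,3,4-oxadiazole. The reactant holds a chain of five atoms in a row: O8, C6, N9, N2 and C1. C6 is a carbonyl carbon that carries O8 by a double bond, the bromine-bearing ring and N9. N9 has two neighbours, C6 and N2, and carries the formal negative charge. N2 carries the formal positive charge and is joined to C1 by a triple bond as drawn. C1 has two neighbours, N2 and the phenyl ring, and no hydrogen stands on any of the five chain atoms. The molecule as a whole is neutral, with its two formal charges on adjacent nitrogens. The ends of the chain, O8 and C1, are unbonded in the reactant. C1-O8 is the one bond that forms, and no bond breaks. That new bond closes a five-membered ring of O8, C6, N9, N2 and C1. C6-O8 drops to a single bond. N9-C6 rises to a double bond. C1-N2, a triple bond in the reactant, is a double bond in the product. The nitrogen-nitrogen link is drawn single on both sides. The formal charges are gone in the product, whose new ring carries the phenyl ring on C1 and the bromine-bearing ring on C6. On geometries from B3LYP-D3(BJ)/def2-SVP throughout: electronic energies in the gas phase, with barriers from the reactant at its lowest located minimum. -1.2 kcal/mol: by so much this step's barrier moves from B3LYP/def2-SVP, 7.8 kcal/mol, to B3LYP-D3(BJ)/def2-SVP, 6.6 kcal/mol. The 49 steps of its class computed alike show -1.2 kcal/mol in the median for that change, eight of ten between -1.3 kcal/mol and -0.9 kcal/mol: this step lies inside that span. Add the class's median to a barrier at B3LYP/def2-SVP: in eight of ten or more of these steps the sum lay within 0.3 kcal/mol of the barrier at B3LYP-D3(BJ)/def2-SVP; on a next step of the class allow for as much. On this step itself 7.8 kcal/mol with the median added gives 6.6 kcal/mol, 0.0 kcal/mol from the 6.6 kcal/mol at B3LYP-D3(BJ)/def2-SVP: within that allowance; taken as it is, the barrier at B3LYP/def2-SVP misses that at B3LYP-D3(BJ)/def2-SVP by 1.2 kcal/mol; this step is one of the 49 steps counted.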